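`CC(=O)[C:8]#[N+:1][O-:6].C/[CH:2]=[CH:5]/C=O`

Two bonds have to be made: C8-C2 forms between the nitrile oxide carbon C8 and the alkene carbon C2, and O6-C5 forms between the oxide oxygen O6 and the alkene carbon C5, while C8-N1 drops to a double bond from the drawn triple bond and C2-C5 drops to a single bond. As drawn, no bond breaks outright, and every atom of both molecules reappears in the product.

The atoms at C8, N1 and O6 belong to the nitrile oxide `CC(=O)[C:8]#[N+:1][O-:6]`. In this molecule N1 stands between C8 and O6, with a formal positive charge on N1 and a formal negative charge on O6. Its one substituent is an acetyl group, attached to C8 through the carbonyl carbon. The atoms C2 and C5 belong to `C/[CH:2]=[CH:5]/C=O`, crotonaldehyde, drawn as the (E) isomer. C2 carries a methyl group and one hydrogen; C5 carries a formyl group and one hydrogen. The carbonyl groups of the acetyl and formyl substituents stand next to the reacting atoms, and neither is among them.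

The product, `CC(=O)[C:8]1=[N:1][O:6][C@@H:5](C=O)[C@@H:2]1C`, is an isoxazoline. It holds a five-membered ring of three carbons, one nitrogen and one oxygen. Going round, the ring runs from C8 to N1, on to O6, then to C5, then to C2, and back to C8. The acetyl group stays on C8, the ring carbon next to N1. The formyl group stays on C5, the ring carbon next to O6. The methyl group stays on C2, the ring carbon between C8 and C5. Each substituent of the ring thus stands on a neighbouring carbon to the next, with the methyl-bearing carbon in the middle. C5 and C2 each keep one hydrogen and are drawn as defined stereocentres. The formal charges of the nitrile oxide are absent from the product as drawn.

30 reactions that we have computed ourselves make up a card of this reaction's class: each, as drawn, a 1,3-dipolar cycloaddition of a nitrile oxide to an alkene, each with a path that joins its two ends; all of them pair a nitrile oxide with an (E)-1,2-disubstituted alkene, come from parent structures in which the group on the nitrile oxide's carbon and the (E) group across the double bond from the methyl group are varied, and have 9 to 11 non-hydrogen atoms in all. Energies are electronic energies at ωB97M-V/def2-TZVP//B3LYP-D3(BJ)/def2-SVP in the gas phase; a barrier counts from the separated molecules. Eight of ten barriers of the card lie between 8.8 kcal/mol and 14.7 kcal/mol; the median is 11.7 kcal/mol. How far such an estimate carries, the members show: left out in turn and given the median of the others, they are missed by 2.4 kcal/mol on the mean; for 43% of them the estimate lies within two kcal/mol. Left out in its turn, this reaction is given 11.9 kcal/mol. Its calculated barrier is 10.0 kcal/mol. That lies inside the span of the card's middle eight tenths. At 1.9 kcal/mol too high, the estimate's miss is about as large as the card's mean error of 2.4 kcal/mol. At the saddle point, for C8-C2 the card's middle eight tenths run from 2.12 Å to 2.23 Å, the card's estimate is 2.20 Å, the calculated length 2.14 Å; for O6-C5 the card's middle eight tenths run from 2.19 Å to 2.61 Å, the card's estimate is 2.38 Å, the calculated length 2.53 Å. As judged by how far its bonds have changed, the saddle point is early.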